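`O=[C:6]=[C:4](F)F.CCOC(=O)[C:7]#[CH:9]`

Let me read the drawing. In one partner, C4 carries two fluorines and is double-bonded to C6, and C6 is double-bonded to oxygen. In the other partner, C7 carries the ethyl ester group and is triple-bonded to C9, and C9 carries one hydrogen. Here is the step as drawn: `O=[C:6]=[C:4](F)F.CCOC(=O)[C:7]#[CH:9]>>CCOC(=O)[C:7]1=[CH:9][C:4](F)(F)[C:6]1=O`. As drawn, from left to right, this step is a [2+2] cycloaddition of a ketene with an alkyne to a cyclobutenone.

Now I go through the bonds. C4-C9 forms. C6-C7 forms. C4-C6 drops to a single bond. C7-C9 drops to a double bond. So C4, C6, C7 and C9 make up a ring of four atoms in the product. The fluorines stay on C4, the oxygen stays on C6, and the ester group stays on C7.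

That settles the structures. I turn to the energies. The saddle point and the minima on both sides were optimised at B3LYP-D3(BJ)/def2-SVP. Every other level is a single point on those geometries. Two questions are open. How far does the barrier shift from one level to another? And how high is it at each level?

I fix my convention now: energies are given in electronic energy at B3LYP-D3(BJ)/def2-SVP in the gas phase and a barrier is counted from the separated molecules, unless something else is named. I take the shifts first, with the geometry's own level as my reference. I start with ωB97M-V/def2-TZVP. Set against B3LYP-D3(BJ)/def2-SVP, ωB97M-V/def2-TZVP//B3LYP-D3(BJ)/def2-SVP raises the barrier, counted from the separated molecules, by 5.1 kcal/mol; both barriers are in electronic energy in the gas phase. Then I turn to ωB97X-D/def2-TZVP. Set against B3LYP-D3(BJ)/def2-SVP, ωB97X-D/def2-TZVP//B3LYP-D3(BJ)/def2-SVP raises the barrier, counted from the separated molecules, by 6.4 kcal/mol; both barriers are in electronic energy in the gas phase.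

Now the barriers themselves, starting from the geometry's own level and then in the same order. In the calculation, with the saddle point and the minima on both sides kept as optimised at B3LYP-D3(BJ)/def2-SVP, the barrier in electronic energy above the separated molecules in the gas phase comes to 6.2 kcal/mol at B3LYP-D3(BJ)/def2-SVP, 11.3 kcal/mol at ωB97M-V/def2-TZVP and 12.6 kcal/mol at ωB97X-D/def2-TZVP.

One more question remains. What separates the two sides of the reaction at each level? The calculation gives the two sides a reaction energy that comes to -73.6 kcal/mol between the separate, relaxed molecules of the two sides, in electronic energy at B3LYP-D3(BJ)/def2-SVP in the gas phase. The next single point yields a reaction energy that comes to -73.6 kcal/mol between the separate, relaxed molecules of the two sides, in electronic energy at ωB97M-V/def2-TZVP//B3LYP-D3(BJ)/def2-SVP in the gas phase. The other single point yields a reaction energy that comes to -73.5 kcal/mol between the separate, relaxed molecules of the two sides, in electronic energy at ωB97X-D/def2-TZVP//B3LYP-D3(BJ)/def2-SVP in the gas phase.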